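`CC/[CH:9]=[CH:3]/[CH:6]=[CH2:7].O=C1OC[CH:2]=[CH:1]1`

I start with the ring. Six atoms carry the change: C9, C3, C6 and C7 from the diene `CC/[CH:9]=[CH:3]/[CH:6]=[CH2:7]`, C2 and C1 from the lactone `O=C1OC[CH:2]=[CH:1]1`. At the saddle point these six reacting atoms form a ring, and its shape is endo.

I read the bonds off the drawings. C7-C2 forms. C9-C1 forms. That closes a new carbocycle onto the lactone. Inside the diene, C7-C6 drops to a single bond. C3-C9 drops to a single bond. C6-C3 rises to a double bond. In the lactone, C2-C1 drops to a single bond. The ethyl group stays on C9. The carbonyl carbon stays next to C1. The product is `CC[C@H]1C=CC[C@H]2COC(=O)[C@H]21`. I commit to that picture.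

Now I need energies, and I fix the convention: unless something else is named, an energy here is an electronic energy at B3LYP-D3(BJ)/def2-SVP in the gas phase, and a barrier is counted from the separated molecules. The saddle point and the minima on both sides were optimised at B3LYP-D3(BJ)/def2-SVP. Every other level is a single point on those structures.

How high is the climb at the geometry's own level? The calculation finds a barrier in electronic energy above the separated molecules at B3LYP-D3(BJ)/def2-SVP in the gas phase that comes to 10.6 kcal/mol. And what does the step give back? Here I get a reaction energy of -40.5 kcal/mol in electronic energy between the separate, relaxed molecules of the two sides at B3LYP-D3(BJ)/def2-SVP in the gas phase.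

Next question: what does the same saddle point cost with the other basis set? The single points deliver a barrier in electronic energy above the separated molecules at B3LYP-D3(BJ)/def2-TZVP//B3LYP-D3(BJ)/def2-SVP in the gas phase that comes to 15.6 kcal/mol. As for the shift, in electronic energy in the gas phase, the change from B3LYP-D3(BJ)/def2-SVP to B3LYP-D3(BJ)/def2-TZVP//B3LYP-D3(BJ)/def2-SVP raises the barrier, counted from the separated molecules, by 5.1 kcal/mol. The two sides of the reaction are then separated by a reaction energy of -31.3 kcal/mol in electronic energy between the separate, relaxed molecules of the two sides at B3LYP-D3(BJ)/def2-TZVP//B3LYP-D3(BJ)/def2-SVP in the gas phase.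

Last level. What does it make of the same structures? It returns a barrier in electronic energy above the separated molecules at ωB97M-V/def2-TZVP//B3LYP-D3(BJ)/def2-SVP in the gas phase that comes to 18.1 kcal/mol. Beside it stands a reaction energy of -40.7 kcal/mol in electronic energy between the separate, relaxed molecules of the two sides at ωB97M-V/def2-TZVP//B3LYP-D3(BJ)/def2-SVP in the gas phase. Against the geometry's own level, in electronic energy in the gas phase, the change from B3LYP-D3(BJ)/def2-SVP to ωB97M-V/def2-TZVP//B3LYP-D3(BJ)/def2-SVP raises the barrier, counted from the separated molecules, by 7.6 kcal/mol.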